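For the step below, how high is the barrier on one set of optimised geometries, and how far does that number differ from level to level?

In `C/[N:6]=[C:7](\C1CC1)[N-:2][N+:9]#[C:8]c1ccc(Cl)cc1>>C[n:6]1[c:7](C2CC2)[n:2][n:9][c:8]1-c1ccc(Cl)cc1` the one bond that has to be made is C8-N6, and no bond is drawn as breaking. The drawing changes elsewhere too. In the Kekulé drawing of the product, C7-N6 drops to a single bond and N2-C7 rises to a double bond. C8-N9 is drawn triple on the left and double on the right in that same drawing. The left side carries a formal minus charge on N2 and a formal plus charge on N9; the right side carries neither. The methyl group stays on N6, the cyclopropyl group on C7 and the chlorophenyl group on C8. The new bond joins the two ends of the open chain N6, C7, N2, N9, C8, so the product has a five-membered ring made of these five atoms. The step drawn here, read from left to right, is a ring closure of an N-imidoyl nitrile imine to a 4H-1,2,4-triazole.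

The saddle point and the minima on both sides were optimised at B3LYP-D3(BJ)/def2-SVP, and every other level here is a single point on those geometries. How high is the barrier at each level? How large is the reaction energy at each? How far apart do the barriers stand?

The setting, unless another is named: electronic energy, B3LYP-D3(BJ)/def2-SVP, the gas phase, with a barrier measured from the reactant at its lowest located minimum. The geometry's own level gives the step a barrier of 4.3 kcal/mol in electronic energy above the reactant at its lowest located minimum at B3LYP-D3(BJ)/def2-SVP in the gas phase. A single point on the same structures gives a barrier of 5.8 kcal/mol in electronic energy above the reactant at its lowest located minimum at B3LYP/def2-SVP//B3LYP-D3(BJ)/def2-SVP in the gas phase. The next single point gives a barrier of 5.1 kcal/mol in electronic energy above the reactant at its lowest located minimum at M06-2X/6-31G(d)//B3LYP-D3(BJ)/def2-SVP in the gas phase.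

Now the whole step, from the open chain to the ring. The geometry's own level assigns it a -54.9 kcal/mol reaction energy in electronic energy between the reactant and the product, each at its lowest located minimum at B3LYP-D3(BJ)/def2-SVP in the gas phase. The first single point assigns it a -52.2 kcal/mol reaction energy in electronic energy between the reactant and the product, each at its lowest located minimum at B3LYP/def2-SVP//B3LYP-D3(BJ)/def2-SVP in the gas phase. The second assigns it a -62.6 kcal/mol reaction energy in electronic energy between the reactant and the product, each at its lowest located minimum at M06-2X/6-31G(d)//B3LYP-D3(BJ)/def2-SVP in the gas phase.

What remains is how each single point stands against the geometry's own level, in the same order. From B3LYP-D3(BJ)/def2-SVP to B3LYP/def2-SVP//B3LYP-D3(BJ)/def2-SVP the barrier, counted from the reactant at its lowest located minimum, rises by 1.5 kcal/mol; both barriers are in electronic energy in the gas phase. From B3LYP-D3(BJ)/def2-SVP to M06-2X/6-31G(d)//B3LYP-D3(BJ)/def2-SVP the barrier, counted from the reactant at its lowest located minimum, moves by 0.8 kcal/mol: the two values count as about the same; both barriers are in electronic energy in the gas phase.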